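`C[S@:3](=[O:9])[C:2]1(C#N)CCC[CH2:4]1>>C[S:3][OH:9].N#C[C:2]1=[CH:4]CCC1`

`CN(C)C(=O)[C:2]1([S@@:3](C)=[O:9])CCC[CH2:4]1>>CN(C)C(=O)[C:2]1=[CH:4]CCC1.C[S:3][OH:9]`

Each of the two reactions drawn here, read from left to right, is a sulfoxide syn elimination.

Both the cyano member and the dimethylcarbamoyl member start from a cyclopentane, a ring of five carbons. On one ring carbon, C2, sits a methyl sulfoxide: sulfur S3 is bonded to C2, to a methyl group and to oxygen O9. The neighbouring ring carbon, C4, carries the hydrogen H4 that takes part. Both reactions make and break the same bonds. H4-O9 forms, H4-C4 breaks and C2-S3 breaks, C4-C2 rises to a double bond, and S3-O9 drops to a single bond.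

The one thing changed is the second group on C2. In the cyano member it is a cyano group, a carbon triple-bonded to nitrogen. In the dimethylcarbamoyl member it is a carbonyl carbon that bears a nitrogen with two methyl groups. In each case the group is attached directly to C2, a reacting atom that loses its bond to S3 and becomes one end of the new double bond.

Each reaction gives two products. One is common to both: methanesulfenic acid, with S3 bonded to the methyl group and to O9, and O9 bonded to the former H4. The other is a cyclopentene with its double bond between C2 and C4, carrying the cyano group in the cyano member and the dimethylcarbamoyl group in the dimethylcarbamoyl member.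

All barriers here are electronic energies in the gas phase; no lower barrier is named where the two lie within 1.0 kcal/mol; each structure is the one optimised at B3LYP-D3(BJ)/def2-SVP, whatever the level of its energy; a barrier means, for both members, the height above the reactant at its lowest located minimum.

At B3LYP-D3(BJ)/def2-SVP the barrier is 17.1 kcal/mol for the cyano member and 20.7 kcal/mol for the dimethylcarbamoyl member: the two lie 3.6 kcal/mol apart, and the cyano member has the lower barrier.

At B3LYP-D3(BJ)/def2-TZVP the calculation gives 24.0 kcal/mol for the cyano member and 26.2 kcal/mol for the dimethylcarbamoyl member; the cyano member's is the lower by 2.2 kcal/mol.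

The barriers move by +6.9 kcal/mol for the cyano member and by +5.5 kcal/mol for the dimethylcarbamoyl member between B3LYP-D3(BJ)/def2-SVP and B3LYP-D3(BJ)/def2-TZVP; taken as the dimethylcarbamoyl member's barrier less the cyano member's, the gap is +3.6 kcal/mol at B3LYP-D3(BJ)/def2-SVP and +2.2 kcal/mol at B3LYP-D3(BJ)/def2-TZVP, a move of 1.4 kcal/mol.

Across 86 counted pairs of 83 reactions in this class, the median size of a barrier's move is 6.2 kcal/mol, that of a gap's move 0.7 kcal/mol; 1.4 kcal/mol or less is the move of eight gaps in ten; counted over the 66 pairs whose gap is called at B3LYP-D3(BJ)/def2-SVP: the same order at B3LYP-D3(BJ)/def2-TZVP in 60, the other order in none, too close to call in 6; this pair is among those counted.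

As for a further pair of this class, carry the gap over from B3LYP-D3(BJ)/def2-SVP to B3LYP-D3(BJ)/def2-TZVP unchanged and allow 1.4 kcal/mol, which covers eight cases of ten; against a gap's 0.7 kcal/mol, a barrier's own median move is 6.2 kcal/mol: twice as much or more; these numbers are on the change of level alone, not on how true either level is.

Worked on this pair: a move of 1.4 kcal/mol, within the allowance of 1.4 kcal/mol; and the order stands: the lower barrier is the cyano member's at B3LYP-D3(BJ)/def2-SVP and at B3LYP-D3(BJ)/def2-TZVP.

How often such an estimate holds was counted on some computed cases of the class; for further cases it may hold less often.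

On the same geometries the more reliable ωB97M-V/def2-TZVP gives barriers of 31.5 kcal/mol for the cyano member and 33.5 kcal/mol for the dimethylcarbamoyl member.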